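Start with the drawing of the bromo member: `Br[C:8]([CH:5]=[CH2:7])=[CH2:6].Fc1cc(F)cc(C[CH:2]=[O:4])c1>>Fc1cc(F)cc(C[C@H:2]2[CH2:7][CH:5]=[C:8](Br)[CH2:6][O:4]2)c1`. The diene carries bromine on C8. In the other member the same spot holds a trifluoromethyl group, as in `[CH2:7]=[CH:5][C:8](=[CH2:6])C(F)(F)F`, and the aldehyde `[O:4]=[CH:2]Cc1cc(F)cc(F)c1` is the same in both. C8 is an inner carbon of the diene. It takes on no new bond of its own, but it sits right next to C6, the methylene end that closes onto the aldehyde oxygen O4. The other new bond, C7-C2, forms at the opposite end of the diene, with C5 between C7 and C8. The difluorophenyl arm hangs on C2 through a methylene in both members.

The forecaster reasoned that the carbonyl would be the electron-poor partner. The diene would then have to supply the electron density. The barrier should depend on how much density the group on C8 left at the diene's ends. The forecaster judged that bromine would pull through the bonds and give some back through its lone pairs. The trifluoromethyl group should pull strongly, with no lone pair to give back. It would drag the diene's occupied orbitals down and widen the gap to the carbonyl's acceptor orbital. The forecaster concluded that the bromo member would have the lower barrier. It guessed a figure for the gap.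

The level is ωB97M-V/def2-TZVP//B3LYP-D3(BJ)/def2-SVP in the gas phase, the energies are given in electronic energy and a barrier is counted from the separated molecules, unless something else is named. On the order of the two members, the blind forecast that the bromo member would have the lower barrier does not hold: the barrier in electronic energy above the separated molecules at ωB97M-V/def2-TZVP//B3LYP-D3(BJ)/def2-SVP in the gas phase for the bromo member, 24.1 kcal/mol, is higher than that for the trifluoromethyl member, 21.2 kcal/mol. The blind forecast of 2.5 kcal/mol for the gap by which the bromo member would lie below the other, both barriers taken in electronic energy above the separated molecules at ωB97M-V/def2-TZVP//B3LYP-D3(BJ)/def2-SVP in the gas phase, came out 5.4 kcal/mol too large. With the trifluoromethyl group on C8, the barrier in electronic energy above the separated molecules at ωB97M-V/def2-TZVP//B3LYP-D3(BJ)/def2-SVP in the gas phase of the trifluoromethyl member lies 2.9 kcal/mol below that of the bromo member.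

Now the two transition states, bond by bond. C6-O4 is the new bond beside the changed group, and C7-C2 is the new bond at the other end of the diene. For both, the bond orders are of Wiberg's kind, in the IAO basis, at B3LYP-D3(BJ)/def2-SVP. The two members are about the same in the mean share of their change in bond order that the two forming bonds have made, the share of its change in bond order that C7-C2 has made and the share of its change in bond order that C6-O4 has made, all at the transition state. The place of each saddle point on the path comes next: the transition state is central in both members. How evenly do C7-C2 and C6-O4 change in each member? The synchronicity at the transition state of the bromo member, 0.88, is smaller than that at the transition state of the trifluoromethyl member, 0.95.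

The step ends in the six-membered ring, and the reaction energy in electronic energy between the separate, relaxed molecules of the two sides at ωB97M-V/def2-TZVP//B3LYP-D3(BJ)/def2-SVP in the gas phase for the bromo member, -30.4 kcal/mol, and that for the trifluoromethyl member, -30.1 kcal/mol, are about the same. A second pair of barriers stands beside these, and the barrier in electronic energy above the separated molecules at B3LYP-D3(BJ)/def2-SVP in the gas phase for the trifluoromethyl member, 14.8 kcal/mol, is lower than that for the bromo member, 17.1 kcal/mol.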